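At the reactant end of the path two separate molecules lie side by side in a complex. One is `[CH:8]#[N+:7][O-:1]`, a chain of three heavy atoms in which the carbon C8 carries a hydrogen, the nitrogen N7 carries a formal positive charge and the oxygen O1 carries a formal negative charge. The other is `COC(=O)[C:3](SC)=[CH2:6]`, an alkene whose carbon C3 bears both a methyl ester group and a methylthio group, while C6 is an unsubstituted methylene end. The product is `COC(=O)[C@@:3]1(SC)[CH:8]=[N:7][O:1][CH2:6]1`, a ring of five atoms made up of C3, C8, N7, O1 and C6. Reading the two drawings against each other gives the list of changes. C8-C3 forms and O1-C6 forms, so the carbon end of the three-atom chain is joined to the substituted alkene carbon and the oxygen end to the methylene carbon. C8-N7 drops to a double bond, and C3-C6 drops to a single bond. C3 ends up with four different substituents and becomes a stereocentre.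

Several things are left open by the drawings. How many stages does the path have? Where in the course of the bond changes does the transition state lie, and how high is it? Which of the two new bonds has come further at that point?

A word on terms comes in here: by bond order is meant the Wiberg bond order in the IAO basis. On the number of stages, the path has a single stage. For the energies, the level is B3LYP-D3(BJ)/def2-SVP in the gas phase and the energies are given in electronic energy, unless something else is named; a barrier is counted from the complex of the two partners.

The place to look at now is the top of the energy profile, where the reacting atoms form a ring of five atoms, with the ester carbonyl group s-cis to the reacting C3-C6 double bond, and the two gaps C8-C3 and O1-C6 are what closes that ring. In the optimised path, 36% into the stretch of the path in which the bonds change, the electronic energy at B3LYP-D3(BJ)/def2-SVP in the gas phase stands at 18.6 kcal/mol above the complex of the two partners; C8-C3 is 2.18 Å long (bond order 0.31), O1-C6 is 2.22 Å long (0.29). As for the place of the saddle point, the transition state lies at 36% of the stretch of the path in which the bonds change. As for its character, judged by how far the bond changes have come, the transition state is early. On the question of the two new bonds, at the transition state, C8-C3 and O1-C6 are about equally far along. The climb to this point is a barrier in electronic energy above the complex of the two partners at B3LYP-D3(BJ)/def2-SVP in the gas phase that comes to 18.6 kcal/mol. A single-point energy on the same geometries yields a barrier in electronic energy above the complex of the two partners at ωB97M-V/def2-TZVP//B3LYP-D3(BJ)/def2-SVP in the gas phase that comes to 20.5 kcal/mol.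

Beyond the saddle point the quantity to follow is how far each new bond has come on its way to the product. For the carbon-carbon bond the calculation finds that C8-C3 is half changed at 50% of the stretch of the path in which the bonds change. For the carbon-oxygen bond, O1-C6 is half changed at 52% of that stretch.

What remains is the product end of the path, where the ring of the product is to be inspected through the same two distances and bond orders, and where the energy is again counted from the complex. There, 96% into the stretch of the path in which the bonds change, the electronic energy at B3LYP-D3(BJ)/def2-SVP in the gas phase stands at 22.0 kcal/mol below the complex of the two partners; C8-C3 is 1.56 Å long (bond order 0.94), O1-C6 is 1.64 Å long (0.85).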